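`CC[C:4](C)=[N+:7]=[N-:3].C[C:5]#[CH:8]`

Nothing about this reaction is taken on trust here; each claim waits for its number. The ring in which the bonds change has five atoms: C4, N7 and N3 from the diazo compound `CC[C:4](C)=[N+:7]=[N-:3]`, and C5 and C8 from the alkyne `C[C:5]#[CH:8]`. C4 carries an ethyl and a methyl group and is joined to N7, which is joined to the terminal N3. C5 carries a methyl group, and C8 is the end of the alkyne that bears hydrogen. The product `CC[C@@:4]1(C)[N:7]=[N:3][CH:8]=[C:5]1C` shows what has to happen. C4-C5 forms, and N3-C8 forms, and with these two new bonds the ring closes. Inside each partner, C4-N7 drops to a single bond, and the triple bond between C5 and C8 is drawn as a double bond in the product.

The drawing leaves several things open. How high is the climb? Where on the path does the transition state lie? Do the bonds change in one go, or is there a pause on the way? How far apart are the atoms of the two new bonds at a given point?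

Two conventions have to be fixed, or the numbers mean nothing. On the energies: energies are given in electronic energy at B3LYP-D3(BJ)/def2-SVP in the gas phase, unless something else is named, and a barrier is counted from the complex of the two partners. On the bonds: by bond order is meant the Wiberg bond order in the IAO basis.

Now the path can be walked from the reactant end. The thing to look at near the start of the stretch is the pair of gaps that must close, one at the carbon end of the diazo compound and one at its nitrogen end. In the calculation, at 25% of the stretch of the path in which the bonds change the electronic energy at B3LYP-D3(BJ)/def2-SVP in the gas phase is 15.4 kcal/mol above the complex of the two partners, with C4-C5 at 2.39 Å (bond order 0.20), N3-C8 at 2.34 Å (0.20).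

What has to be known next is where the top is. On that, the transition state lies at 31% of the stretch of the path in which the bonds change. The height there is a barrier in electronic energy above the complex of the two partners at B3LYP-D3(BJ)/def2-SVP in the gas phase that comes to 15.9 kcal/mol. A sceptic asks what a second method makes of the same geometries, and the answer is a barrier in electronic energy above the complex of the two partners at ωB97M-V/def2-TZVP//B3LYP-D3(BJ)/def2-SVP in the gas phase that comes to 17.6 kcal/mol. Does that position count as near the reactant side? Judged by how far the bond changes have come, the transition state is early.

Then the question of a pause. Along the path the bonds change in one stage. For each new bond there is a marker of its progress. For the carbon-carbon bond, C4-C5 reaches half of its change at 46% of the stretch of the path in which the bonds change. For the nitrogen-carbon bond, N3-C8 reaches half of its change at 53% of that stretch.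

Beyond the top, the same two distances and their bond orders remain the things to watch, along with the energy relative to the starting complex. On the product side, at 73% of the stretch of the path in which the bonds change the electronic energy at B3LYP-D3(BJ)/def2-SVP in the gas phase is 14.4 kcal/mol below the complex of the two partners, with C4-C5 at 1.82 Å (bond order 0.82), N3-C8 at 1.84 Å (0.79).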